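`[CoH:6]<-1(<-[CH2:4]=[CH:5]1[C@H]([C@@]1(C(C=C(C([C@@H]1O)=O)OC)=O)O)c1ccccc1)(<-[C-]#[O+])(<-[C-:1]#[O+])<-[P:3](c1ccccc1)(c1ccccc1)c1ccccc1`

The organic partner is a six-membered ring with two ketones, a methoxy group and two hydroxyl groups, and its side chain carries a phenyl group and ends in the alkene C4-C5, held side-on by Co6. Here is the step: `[CoH:6]<-1(<-[CH2:4]=[CH:5]1[C@H]([C@@]1(C(C=C(C([C@@H]1O)=O)OC)=O)O)c1ccccc1)(<-[C-]#[O+])(<-[C-:1]#[O+])<-[P:3](c1ccccc1)(c1ccccc1)c1ccccc1>>[Co:6](<-[C-:1]#[O+])(<-[P:3](c1ccccc1)(c1ccccc1)c1ccccc1)(<-[C-]#[O+])[CH2:4][CH2:5][C@@H](c1ccccc1)[C@@]1(O)[C@@H](O)C(C(OC)=CC1=O)=O`. Co6 also holds H6. In the starting complex Co6 holds triphenylphosphine and two carbon monoxide ligands. As drawn, the step is an insertion of an alkene into a cobalt-hydrogen bond that gives the linear alkyl. At the start P3 stands beside H6 on Co6, and at the end it still stands beside H6. At the start the alkene lies across the line from Co6 to H6, so its turn is part of the climb. The neural network potential OrbMol v2 produced both energies and geometries; OrbMol v2 was fitted to ωB97M-V/def2-TZVPD, and a small network taught at this level on like steps corrected geometries and energies alike. C5-H6 forms while Co6-H6 and Co6-C5 turn into an agostic contact.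

The forecaster had the structures, the type of step, the method and a remark on the start, and no number. The forecaster first read the metal as electron-saturated, holding H6, the side-on alkene, both carbon monoxides and the large phosphine, and it reasoned that moving H6 onto C5 while C4 stayed on Co6 would leave an electron-poor alkyl with one open site. It expected that site to be partly filled by the new C5-H6 bond or by a nearby oxygen or phenyl group. It granted that hydride migration is usually easy, as the spherical orbital of hydrogen can bond in several directions at once, yet it judged this case harder: the alkene had to rotate into line with Co6-H6 and give up some back-donation, and H6 had to reach the carbon carrying the large branched group, with P3 crowding the approach. It also reasoned that phosphine donation enriched the hydride and strengthened back-bonding to the alkene, nudging the barrier up, and it settled on a value above that of a small unhindered alkene but still modest. For the energy change it expected a mildly downhill step, weighing a strong carbon-hydrogen bond gained and crowding relieved against a ligand contact and electron count lost, with some agostic help. It pictured the saddle point as a hydrogen bridging metal and carbon, with Co6-H6 stretched only modestly and C5-H6 still long.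

Now for what the calculation found, starting with energy. Values are gas-phase electronic energy, measured from the first minimum. It gave a 1.7 kcal/mol barrier. One initial conformer lies behind the barrier. On the barrier the forecaster gave 12.0 kcal/mol, which is 10.3 kcal/mol too high. The step ends 5.3 kcal/mol below its start, with 7.0 kcal/mol for the reverse step on the same profile. The guess for the end minus the start, -4.0 kcal/mol, was 1.3 kcal/mol too high. One barrier of the step, forward or back, is near the method's error.

Next come the lengths around the moving hydrogen. C5-H6 is 1.64 Å in the transition structure and 1.18 Å at the end. For C5-H6 at the transition state the guess came to 1.68 Å, 0.04 Å too long. Co6-H6 passes from 1.46 Å at the start to 1.49 Å in the transition state and to 1.69 Å at the end. The forecast of 1.53 Å for Co6-H6 in the transition state lay 0.04 Å too long.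

Now the rest of the metal's contacts and the old alkene. Co6-C5 comes to 2.13 Å at the saddle point, against 2.12 Å at the start and 2.20 Å at the end. Co6-C4 is 2.06 Å in the transition structure and 1.96 Å at the end. C5-C4 goes from 1.39 Å at the start to 1.40 Å in the transition state and to 1.49 Å at the end. Co6-P3 is 2.16 Å at the start, 2.21 Å at the saddle point and 2.25 Å at the end. Co6-C1 comes to 1.76 Å at the saddle point, against 1.79 Å at the start and 1.74 Å at the end. At the end H6 and C5 are held by Co6 in an agostic contact that is not drawn.

Last, the caveats for these notes. One arrangement of the ligands was computed. No other reactive group of the molecule was tested. The complex was taken as a singlet throughout. Electronic energies include no zero-point energy, and a hydrogen moves in this step. The drawing fixed which carbon ends on cobalt, and the calculation did not choose it.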